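You asked what moves in this molecule, and the answer sits at the far end of the chain. Take the drawing: `CCOC(=O)C[C@@H:7](c1ccc(F)cc1)[CH:6]1[CH2:2][CH2:4][N:3]([C:5](c2ccc([N+](=O)[O-])o2)=[O:9])[CH2:1][CH2:8]1`. Behind both energies and geometries stands the neural network potential OrbMol v2. Start at the ethyl ester, whose carbonyl carbon leads through a methylene group to C7. That carbon carries a phenyl ring with fluorine opposite its attachment point, and it bonds to C6 of a piperidine. From C6 the ring runs through C2, C4, N3, C1 and C8, then back to C6, with N3 facing C6 across the ring. On N3 sits the carbonyl carbon C5, double-bonded to O9 and joined to a furan ring with a nitro group. What happens here is a piperidine ring passing out of its chair. The drawing leaves several things open. Where does C7 point in the starting chair? Which shape does the ring reach? How deep is the pucker along the way? Does the group on N3 stay flat at the top? What does the motion cost? C7 on C6 is equatorial in the starting chair. From the chair the ring goes over to a twist-boat. The potential imitates ωB97M-V with def2-TZVPD. At the top the ring's puckering amplitude comes to 0.52 Å; it is 0.57 Å in the chair and 0.75 Å in the twist-boat. The tilt about N3-C5, counted from flat, measures about 5° at the top. The scale is gas-phase electronic energy, from the first minimum. The ring makes a climb of 10.0 kcal/mol to the saddle point. A single starting conformer stands behind the barrier. The twist-boat then holds a barrier of 6.4 kcal/mol for the way back. The end lies 3.6 kcal/mol above the start. The step ends short of the inverted chair, which was left out.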